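What exactly do you mean by "the barrier" of this step, when one saddle point seems to carry several numbers?

Look at the bonds in `CN1[CH2:6][C:5](C2CCC2)=[C:4](C)[CH2:1]1>>Cn1[cH:6][c:5](C2CCC2)[c:4](C)[cH:1]1.[H][H]`: H6-H1 forms, H6-C6 breaks and C1-H1 breaks. C1 and C6 are the two ring carbons bonded to the nitrogen, which carries a methyl group. C4 bears a methyl group, C5 bears a cyclobutyl group, and these two carbons share the ring's double bond. H1 comes off C1 and H6 comes off C6, and the two hydrogens leave as one molecule. In the drawn product, C6-C5 and C4-C1 gain double-bond character and C5-C4 drops to a single bond. The step drawn here, read from left to right, is a loss of dihydrogen from a five-membered ring (a 1,4-elimination across the ring).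

Your question now divides into smaller ones. How high does the saddle point stand above the reactant? What becomes of that height as the kind of energy changes? From where is the height counted? And where does the step lead?

For the height we need a convention: the level is ωB97M-V/def2-TZVP//B3LYP-D3(BJ)/def2-SVP in the gas phase and the energies are given in electronic energy, unless something else is named; a barrier is counted from the reactant at its lowest located minimum. On that footing, the calculation finds a barrier in electronic energy above the reactant at its lowest located minimum at ωB97M-V/def2-TZVP//B3LYP-D3(BJ)/def2-SVP in the gas phase that comes to 48.8 kcal/mol.

Now take the kinds of energy one at a time, starting from that bare electronic figure. Adding the vibrations at their zero point leads to a barrier in electronic energy with zero-point energy above the reactant at its lowest located minimum at ωB97M-V/def2-TZVP//B3LYP-D3(BJ)/def2-SVP in the gas phase that comes to 44.2 kcal/mol. Enthalpy is the next kind. The enthalpy of activation is the heat content of the saddle point minus the heat content of the reactant, at constant pressure. For this step the computed value is a barrier in enthalpy above the reactant at its lowest located minimum at ωB97M-V/def2-TZVP//B3LYP-D3(BJ)/def2-SVP in the gas phase that comes to 43.9 kcal/mol.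

Free energy comes after that, and its first form is a barrier in free energy (harmonic, 1 atm) above the reactant at its lowest located minimum at ωB97M-V/def2-TZVP//B3LYP-D3(BJ)/def2-SVP in the gas phase that comes to 44.4 kcal/mol. A different treatment of the low modes brings a barrier in free energy (low modes after Grimme, 1 atm) above the reactant at its lowest located minimum at ωB97M-V/def2-TZVP//B3LYP-D3(BJ)/def2-SVP in the gas phase that comes to 44.5 kcal/mol. With the standard state changed as well, the figure is a barrier in free energy (low modes after Grimme, 1 M) above the reactant at its lowest located minimum at ωB97M-V/def2-TZVP//B3LYP-D3(BJ)/def2-SVP in the gas phase that comes to 44.5 kcal/mol. Written as a shift, going from electronic energy to free energy (low modes after Grimme, 1 M) at B3LYP-D3(BJ)/def2-SVP in the gas phase lowers the barrier, counted from the reactant at its lowest located minimum, by 4.3 kcal/mol.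

What about the starting point of the count? The reactant here is one molecule, so there is one species to count from. The minimum at the reactant end of the path is a starting point of its own, and from it the calculation has a barrier in electronic energy above the minimum at the reactant end of the path at ωB97M-V/def2-TZVP//B3LYP-D3(BJ)/def2-SVP in the gas phase that comes to 48.8 kcal/mol.

Where does the step lead?

The step ends with a 5.1 kcal/mol reaction energy in electronic energy between the minima at the two ends of the path at B3LYP-D3(BJ)/def2-SVP in the gas phase.

The path shows a 6.8 kcal/mol reaction energy in electronic energy between the minima at the two ends of the path at ωB97M-V/def2-TZVP//B3LYP-D3(BJ)/def2-SVP in the gas phase.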